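`C=[C:5]=[O:4].C/[CH:7]=[CH:1]\N>>C=[C:5]1[O:4][C@@H:1](N)[C@H:7]1C`

Which of the two new ring bonds has come further when the system reaches the top of the barrier?

Read the drawing from left to right. One partner, `C=[C:5]=[O:4]`, is a ketene: a terminal methylene carbon, then C5, then O4, joined in a row by two double bonds. The other partner, `C/[CH:7]=[CH:1]\N`, is an alkene with a methyl group on C7 and an amino group on C1. In the product, `C=[C:5]1[O:4][C@@H:1](N)[C@H:7]1C`, a four-membered ring holds C5, O4, C1 and C7. Two bonds form: C7-C5 is a new bond between the methyl-bearing alkene carbon and the middle carbon of the ketene, and C1-O4 is a new bond between the amino-bearing carbon and the ketene oxygen. The alkene bond C1-C7 drops to a single bond, and the carbonyl bond C5-O4 drops to a single bond as well. The methylene group on C5 keeps its double bond and ends up outside the ring. It is the carbon-oxygen double bond of the ketene that adds across the alkene.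

A word on where the numbers are taken: at the reactant end of the path the two partners lie side by side in one complex.

Reactant end of the path, transition state, product end: in that order, the Wiberg orders (IAO basis, at B3LYP-D3(BJ)/def2-SVP) of the bonds that change: C7-C5 0.01, 0.79, 0.99; C1-O4 0.00, 0.13, 0.85; C1-C7 1.78, 1.08, 0.96; C5-O4 2.02, 1.38, 1.05.

On the question asked of the drawing, the computed bond orders say that of the bonds that form or break, C7-C5, which forms, has come furthest at the transition state, 80% of its change in bond order, and C1-O4, which forms, least, 15%. C7-C5 is the carbon-carbon link of the ring, and C1-O4 is the link from oxygen to the carbon that carries the amino group. What does the motion across the saddle point look like? In the frequency analysis, the transition state has a single imaginary frequency of 536i cm-1; of the stretching of the two forming bonds in that mode C1-O4 makes up the largest share, 75%.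

Where does the charge sit while the ring is being made?

Atom by atom, the IAO charge, at B3LYP-D3(BJ)/def2-SVP, in e at the reactant end of the path, then at the transition state, then at the product end: C7 -0.24, -0.16, -0.14; C1 -0.03, 0.19, 0.19; O4 -0.30, -0.62, -0.40; C5 0.44, 0.27, 0.21.

Two atoms deserve a look, and they are the two ends of the C1-O4 contact. O4 is the former carbonyl oxygen, attached to C5 throughout, and for it the calculation finds that O4 is more negative at the transition state than at either end of the path: by 0.32 e than at the reactant end, by 0.22 e than at the product end. C1 is its partner in the forming bond, flanked by the amino nitrogen and by C7; among the labelled atoms C1 has become more positive by 0.22 e on the way to the transition state, more than any other.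

How high is the climb? For this step the computed profile has a barrier in electronic energy above the separated molecules at ωB97M-V/def2-TZVP//B3LYP-D3(BJ)/def2-SVP in the gas phase that comes to 18.0 kcal/mol.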